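How high is the barrier when a hydrogen on carbon passes to palladium? The drawing gives the step: `[Pd:6]([Cl:4])(<-[C:1]1N(C)C(=C(C)N1C)C)[CH2:2][CH2:5]c1cc(ccc1NC(c1c2[nH]ccc2ccc1)=O)[N+](=O)[O-]>>[PdH:6]<-1(<-[CH:5](c2c(ccc(c2)[N+](=O)[O-])NC(=O)c2c3[nH]ccc3ccc2)=[CH2:2]1)(<-[C:1]1N(C(C)=C(C)N1C)C)[Cl:4]`. The change drawn is a beta-hydride elimination at palladium. In the starting complex Pd6 holds a tetramethyl imidazolylidene carbene and chloride. OrbMol v2 (a neural network potential) produced the coordinates and energies. C5 carries a benzene ring with a nitro group and, on the ring carbon beside the attachment, an amide nitrogen whose carbonyl leads to an indole. At the start H5 and C5 are held by Pd6 in an agostic contact, which the drawing does not show. In the drawing Pd6-H5 forms while C5-H5 breaks; C5 joins Pd6 as part of the bound alkene. At the start C2 stands across Pd6 from C1, at the end the former H5 from Cl4, and no rearranged form was computed. This is one step of the cycle, from a complex taken as formed.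

Given a note on the starting form, the drawing and the kind of step, and no number, the forecaster judged the start to be well along the path, with C5-H5 stretched and little needed beyond a slide of H5 onto the metal and a turn of the C2-C5 unit towards a side-on alkene. It therefore looked for a small barrier, with no ligand lost and no large reorganisation. The carbene opposite C2 seemed a strong donor that weakened the alkyl bond and helped the elimination, while the chloride opposite the agostic site seemed to suit the growing hydride. The nitroaryl group on C5 was taken to make H5 somewhat more acidic and the alkene a better acceptor from the metal, and the amide arm to add bulk without changing much across the step. Breaking the carbon-hydrogen and metal-alkyl bonds looked slightly costlier than what the metal-hydride bond and the held alkene repaid, so the forecaster placed the end mildly uphill. It pictured a late saddle, near the end in energy, with the hydride bond almost complete and C5-H5 largely broken.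

The calculation begins with the bonds at the centre of the step. C5-H5 is 1.17 Å before the step and 1.62 Å at the transition state. For C5-H5 in the transition state the forecast was 1.50 Å, 0.12 Å too short. Pd6-H5 is 1.58 Å at the saddle point and 1.53 Å after the step. The forecast of 1.60 Å for Pd6-H5 in the transition state lay 0.02 Å too long. The remaining contacts follow. Pd6-C5 is 2.35 Å before the step and 2.25 Å at the saddle point; Pd6-C2 moves from 2.00 Å through 2.10 Å in the transition structure to 2.28 Å. At the transition state C2-C5 comes to 1.40 Å; it is 1.49 Å before the step and 1.36 Å after the step. OrbMol v2 was fitted to ωB97M-V/def2-TZVPD; a small network trained at that level on like steps corrected the electronic energies. At the transition state Pd6-C1 reads 2.08 Å; it is 2.14 Å before the step and 2.01 Å after the step; Pd6-Cl4 passes from 2.35 Å through 2.41 Å at the transition state to 2.46 Å. Numbers mean gas-phase electronic energy, measured from the starting minimum. The calculation returns a barrier that comes to 2.7 kcal/mol. The barrier is that of a single starting conformer. On the barrier the forecaster offered 6.0 kcal/mol, which is 3.3 kcal/mol too high. Counted from the start, the final form is 2.2 kcal/mol lower. The guess for end minus start, 4.0 kcal/mol, lay 6.2 kcal/mol too high. Remarks on accuracy end the account. In one direction, forward or back, the barrier lies near the method's error. Electronic energies contain no zero-point energy, while a hydrogen moves in this step.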